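Bonds to make and break, with the drawn reaction in front of me: `C[C:7]1=[C:3]([N+](=O)[O-])[C:9](=[O:5])[C:10](=[O:6])[O:2]1>>C[C:7]([C:3]([N+](=O)[O-])=[C:9]=[O:5])=[O:2].[C-:10]#[O+:6]`. O2-C10 breaks. C10-C9 breaks. That makes two bonds broken, both at C10, and C10 leaves with O6 as `[C-:10]#[O+:6]`. No bond forms between atoms that start apart; the rest is a reshuffling of bond orders. O2-C7 rises to a double bond. C9-C3 rises to a double bond. C3-C7 drops to a single bond. C10-O6 rises to a triple bond. C9-O5 is drawn double on both sides, so the drawing alone gives it no change.

Now the structures. The reactant `C[C:7]1=[C:3]([N+](=O)[O-])[C:9](=[O:5])[C:10](=[O:6])[O:2]1` is a five-membered ring of C7, C3, C9, C10 and O2. Walking round it: C7 carries the methyl group and is double-bonded to C3, C3 carries the nitro group, C9 is a ring ketone carbon bearing O5, C10 is a carbonyl carbon bearing O6, and O2 links C10 back to C7. C9 and C10 are neighbours, so the ring holds two adjacent carbonyl groups, and C10 is the one attached to the ring oxygen. Take C10 out with O6 and the ring is gone: what remains is the open chain `C[C:7](=[O:2])[C:3](=[C:9]=[O:5])[N+](=O)[O-]`. O2 ends up as a ketone oxygen on C7, which still holds the methyl group. C3 is now double-bonded to C9, and C9 keeps O5, which gives a ketene. The small fragment `[C-]#[O+]` is drawn with a formal minus on carbon and a formal plus on oxygen. One molecule goes in and two come out. How high is the saddle point between the ring and the two fragments?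

Each number in a solvent rests on single points at the gas-phase geometries, in electronic energy at B3LYP-D3(BJ)/def2-SVP, and is set against the gas phase; the barrier is counted from the minimum at the reactant end of the path; up to 0.5 kcal/mol counts as about the same. The calculation gives this ring opening a barrier of 27.3 kcal/mol in the gas phase. The conductor-like model raises the barrier by 4.6 kcal/mol in acetonitrile and raises it by 2.5 kcal/mol in toluene. The nitro group stays on C3 in `C[C:7](=[O:2])[C:3](=[C:9]=[O:5])[N+](=O)[O-]`. SMD raises the barrier by 6.0 kcal/mol in acetonitrile and raises it by 3.5 kcal/mol in toluene. The two continuum models part most for acetonitrile: SMD gives a barrier 1.4 kcal/mol higher than the conductor-like model. Charges are IAO charges. The labelled atoms are the ring atoms C7, C3, C9, C10 and O2 plus the carbonyl oxygens O5 on C9 and O6 on C10, and at them O2-C10 and C10-C9 break while O2-C7, C10-O6, C9-C3 and C3-C7 change order and C9-O5 is drawn double on both sides. Signs aside, the labelled atoms bear about as much charge at the transition state as at the reactant end of the path. In every 100 steps computed alike whose labelled atoms bear about as much charge, signs aside, at the transition state, acetonitrile in the conductor-like model lowers the barrier in 48, raises it in 17 and leaves it about the same in 35: this step belongs to the 17 with the higher barrier; in SMD acetonitrile raises this step's barrier.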